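Student: How high is the barrier when this ring loses carbon dioxide, and how much does that number depend on the level of theory?

Tutor: Take the drawn step, `O=[c:7]1[o:9][n:3][c:8](-[c:2]2ccccc2Br)[o:5]1>>O=[C:7]=[O:9].Brc1cccc[c:2]1[N:3]=[C:8]=[O:5]`, and look at what stands on its reacting atoms. The drawn ring has five atoms: C7, O9, N3, C8 and O5. C7 lies between the two ring oxygens and carries a carbonyl oxygen outside the ring. N3 lies between O9 and C8. C8 carries a benzene ring through C2, and that benzene ring has a bromine atom on the carbon next to C2.

Now compare the two sides. C2-C8 breaks, C2-N3 forms as a new bond, N3-O9 breaks and C7-O5 breaks. C8-O5 rises to a double bond, and O9-C7 rises to a double bond. The step drawn here, read from left to right, is a loss of carbon dioxide from a dioxazolone to an isocyanate (the Lossen type).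

The saddle point and the minima on both sides were optimised at B3LYP-D3(BJ)/def2-SVP in the gas phase, and every other level here is a single point on those geometries. Two questions are open. How high is the barrier at each level? And how far does each level stand from the geometry's own?

Energies are given in electronic energy at B3LYP-D3(BJ)/def2-SVP in the gas phase, unless something else is named, and a barrier is counted from the reactant at its lowest located minimum. For the loss of carbon dioxide from this ring, the calculation finds a barrier in electronic energy above the reactant at its lowest located minimum at B3LYP-D3(BJ)/def2-SVP in the gas phase that comes to 38.8 kcal/mol. The first single point brings a barrier in electronic energy above the reactant at its lowest located minimum at B3LYP-D3(BJ)/6-31G(d)//B3LYP-D3(BJ)/def2-SVP in the gas phase that comes to 37.8 kcal/mol. The second brings a barrier in electronic energy above the reactant at its lowest located minimum at PBE0-D3(BJ)/def2-SVP//B3LYP-D3(BJ)/def2-SVP in the gas phase that comes to 46.3 kcal/mol. Then comes a barrier in electronic energy above the reactant at its lowest located minimum at M06-2X/def2-TZVP//B3LYP-D3(BJ)/def2-SVP in the gas phase that comes to 46.2 kcal/mol. The list of barriers closes with a barrier in electronic energy above the reactant at its lowest located minimum at ωB97M-V/def2-TZVP//B3LYP-D3(BJ)/def2-SVP in the gas phase that comes to 41.2 kcal/mol.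

What lies between the two sides of the step? For the ring against carbon dioxide and the isocyanate, the geometry's own level has a reaction energy in electronic energy between the separate, relaxed molecules of the two sides at B3LYP-D3(BJ)/def2-SVP in the gas phase that comes to -46.3 kcal/mol. The single points, in the same order, start with a reaction energy in electronic energy between the separate, relaxed molecules of the two sides at B3LYP-D3(BJ)/6-31G(d)//B3LYP-D3(BJ)/def2-SVP in the gas phase that comes to -41.1 kcal/mol. Next stands a reaction energy in electronic energy between the separate, relaxed molecules of the two sides at PBE0-D3(BJ)/def2-SVP//B3LYP-D3(BJ)/def2-SVP in the gas phase that comes to -41.0 kcal/mol. Then comes a reaction energy in electronic energy between the separate, relaxed molecules of the two sides at M06-2X/def2-TZVP//B3LYP-D3(BJ)/def2-SVP in the gas phase that comes to -44.9 kcal/mol. The series ends with a reaction energy in electronic energy between the separate, relaxed molecules of the two sides at ωB97M-V/def2-TZVP//B3LYP-D3(BJ)/def2-SVP in the gas phase that comes to -43.3 kcal/mol.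

Now back to the barrier, and to the second question, level by level. In the calculation, set against B3LYP-D3(BJ)/def2-SVP, B3LYP-D3(BJ)/6-31G(d)//B3LYP-D3(BJ)/def2-SVP lowers the barrier, counted from the reactant at its lowest located minimum, by 1.1 kcal/mol, both in electronic energy in the gas phase. Taking the next level, set against B3LYP-D3(BJ)/def2-SVP, PBE0-D3(BJ)/def2-SVP//B3LYP-D3(BJ)/def2-SVP raises the barrier, counted from the reactant at its lowest located minimum, by 7.5 kcal/mol, both in electronic energy in the gas phase. For the third single point, set against B3LYP-D3(BJ)/def2-SVP, M06-2X/def2-TZVP//B3LYP-D3(BJ)/def2-SVP raises the barrier, counted from the reactant at its lowest located minimum, by 7.3 kcal/mol, both in electronic energy in the gas phase. And for the fourth, set against B3LYP-D3(BJ)/def2-SVP, ωB97M-V/def2-TZVP//B3LYP-D3(BJ)/def2-SVP raises the barrier, counted from the reactant at its lowest located minimum, by 2.4 kcal/mol, both in electronic energy in the gas phase.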